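The first thought on seeing this step is for the chlorine-bearing ring: `n1[c:4]([Cl:8])cccc1/C=C/S(=O)(=O)c1cccc(OC)c1.c1ccc[n-:5]1>>c1[c:4](-[n:5]2cccc2)nc(/C=C/S(=O)(=O)c2cc(ccc2)OC)cc1.[Cl-:8]`. The step is an attack of an anionic nucleophile at an aromatic carbon that carries a halogen. The substrate carries its chlorine on C4 of a pyridine ring. The other carbon beside the ring nitrogen bears a vinyl group, and that vinyl group is tied to a sulfonyl group with a methoxy-bearing benzene ring on it. The pyrrolide is a five-membered ring. Its formal negative charge stands on N5. C4-N5 forms, C4-Cl8 breaks, and chloride is left as the second product.

The forecaster reasoned that the ring nitrogen next to C4 could take up negative charge during the attack. It thought the vinyl sulfone would add a more remote electron pull. It judged the ring moderately activated. The forecaster argued that the pyrrolide should be a rather weak nucleophile, since its charge would be stabilized by its own ring. Chloride was thought to be a good leaving group. The forecaster expected the anion to bind well against the hydrogens near the sulfone, and it reasoned that part of this binding would be given up at C4. The attack should also disturb the pyridine ring. Against this, the charge at the transition state should spread over the ring, the sulfone side and the departing chlorine. The forecaster concluded with a figure for the barrier from that balance. It expected C4-N5 to be well developed at the transition state but longer than a normal single bond. The forecaster reasoned that C4-Cl8 should be clearly stretched, since a weak nucleophile would need substantial departure of the leaving group.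

Now the calculation. OrbMol v2 (a neural network potential) yielded the geometries and energies. The zero is the complex of the two partners, with gas-phase electronic energy, unless noted. The step has an 18.7 kcal/mol barrier. The blind guess of 18.0 kcal/mol for the barrier ended up 0.7 kcal/mol too low. The whole step comes with a reaction energy that comes to -37.2 kcal/mol between the path's two minima, with the products together as one complex. The path began from a single starting conformer.

Next, the bonds themselves. GFN2-xTB gave both the charges and the Wiberg bond orders. The two changing bonds appear as C4-N5 with a bond order of 0.31 at the saddle point and C4-Cl8 with a bond order of 0.92. In terms of distance, the new bond shows up as C4-N5 measuring 2.11 Å at the saddle. The forecast of 1.80 Å for C4-N5 came out 0.31 Å too short. The finished pyrrole link in the product has C4-N5 measuring 1.40 Å at the product end. For the departing chlorine, the substrate shows C4-Cl8 measuring 1.76 Å at the reactant end, set beside C4-Cl8 at 1.77 Å at the transition state. The guess of 2.10 Å for C4-Cl8 ended up 0.33 Å too long. The potential imitates ωB97M-V with def2-TZVPD. The energy of the saddle point was lowered by three tenths of a kcal/mol, a shift fitted to DFT on related steps.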